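`CC[N+:9](=[CH2:5])[O-:7].C[C:8]([N+](=O)[O-])=[CH2:2]>>CC[N:9]1[CH2:5][CH2:2][C@:8](C)([N+](=O)[O-])[O:7]1`

`C=CC[N+:9](=[CH2:5])[O-:7].C[C:8]([N+](=O)[O-])=[CH2:2]>>C=CC[N:9]1[CH2:5][CH2:2][C@:8](C)([N+](=O)[O-])[O:7]1`

The two reactions shown share their class: either one, taken from left to right as drawn, is a 1,3-dipolar cycloaddition of a nitrone to an alkene.

The two structures differ at a single position: the group on N9 is an ethyl group in the ethyl member and an allyl group in the allyl member. Two molecules stand on the left-hand side of each reaction. One is the nitrone, in which N9 carries that group, a double bond to the methylene carbon C5 and a single bond to O7, with a formal positive charge on N9 and a formal negative charge on O7. The other, identical in both members, is the alkene, whose methylene carbon C2 is doubly bonded to C8, the carbon bearing a methyl group and a nitro group. One molecule stands on the right-hand side: a ring of five atoms running N9, C5, C2, C8, O7 and back to N9. Two new bonds close that ring: C5-C2 forms between the two methylene carbons, and O7-C8 forms between the nitrone oxygen and the substituted alkene carbon. C5-N9 drops to a single bond, C2-C8 drops to a single bond, and the formal charges on N9 and O7 are gone. On each side the changed group sits directly on N9, an atom whose bonds change.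

The four numbers rest on the structures optimised at B3LYP-D3(BJ)/def2-SVP, on which the harmonic frequencies are computed at the same level; right-hand side less left-hand side, taken between the separate, relaxed molecules of the two sides: that is either member's reaction energy; a difference of 1.0 kcal/mol or less is too close to call; above that, the lower reaction energy is the more negative or less positive one; only the kind of energy changes; level and medium stay B3LYP-D3(BJ)/def2-SVP and the gas phase; each free energy is that of ideal gases at 1 atm and 298.15 K; both reactions join two molecules into one; the entropy lost with the free motion of two molecules enters only the free energy, with a plus sign.

In electronic energy the ethyl member shows a reaction energy of -36.0 kcal/mol, the allyl member one of -37.4 kcal/mol: a difference of 1.4 kcal/mol, and the allyl member lies lower.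

The ethyl member's reaction energy in free energy amounts to -18.7 kcal/mol, the allyl member's to -20.0 kcal/mol; the allyl member's reaction energy is the lower of the two, by 1.3 kcal/mol.

On paper, the allyl member's reaction forwards and the ethyl member's backwards add up to an exchange, whose energy is the allyl member's reaction energy less the ethyl member's.

The step from electronic energy to free energy changes the reaction energy of the ethyl member by +17.3 kcal/mol and that of the allyl member by +17.4 kcal/mol: the difference goes from -1.4 kcal/mol to -1.3 kcal/mol, a change of 0.1 kcal/mol.

In this class, where 542 pairs of 654 reactions are counted, this change of the kind of energy shifts a reaction energy by 17.4 kcal/mol and the difference within a pair by 0.5 kcal/mol, median sizes; in eight pairs out of ten the difference changes by at most 1.0 kcal/mol; for the 389 pairs that can be ranked in electronic energy, the ranking in free energy is the same in 361, reversed in none and too close to call in 28; the pairs counted for the class include this pair.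

On a further pair from this class, the difference in electronic energy serves as the estimate in free energy, to within 1.0 kcal/mol eight times out of ten; in 361 of the 389 ranked pairs the lower member stays the same; single reaction energies are shifted at least twice as much, 17.4 kcal/mol against 0.5 kcal/mol in the median; the accuracy of the harmonic treatment is not what these counts test.

Carried over unchanged, this pair's difference would be off by 0.1 kcal/mol, within the 1.0 kcal/mol allowed; the allyl member stays the lower member, in electronic energy and in free energy.

How often such an estimate holds was counted on some computed cases of the class; for further cases it may hold less often.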